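`N[CH2:1][C@:9]1([c:4]2cc(ccc2)Cl)[CH2:5][CH2:3][C@H:2]([N:6]2CCc3c(nc(nc3C2=O)C(F)(F)F)C2CC2)[CH2:8][CH2:7]1`

Every bond, and the handedness at C9 and at C2, stays the same on both sides of this step: `N[CH2:1][C@:9]1([c:4]2cc(ccc2)Cl)[CH2:5][CH2:3][C@H:2]([N:6]2CCc3c(nc(nc3C2=O)C(F)(F)F)C2CC2)[CH2:8][CH2:7]1`. Your question was this: what does it cost the ring to leave its chair? The moving part is the six-membered carbon ring C9-C5-C3-C2-C8-C7. C9 carries the aminomethyl arm C1 and the chlorophenyl ring C4, while C2 carries N6, the nitrogen of a six-membered lactam fused to a pyrimidine bearing cyclopropyl and trifluoromethyl groups. A neural network potential named OrbMol v2 gave coordinates and energies. Every figure below comes from that one calculation. The step is a cyclohexane ring moving out of its chair. The chair is the one in which C1 on C9 is axial, C4 on C9 is equatorial and N6 on C2 is equatorial. A chair with an axial group need not be the lower of the ring's two chairs. From the chair the ring moves to a boat-like form. Before any figure existed, a forecaster saw only the drawing and the motion.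

The forecaster began from parent cyclohexane, with its climb to the saddle point and on to a twist-boat, and then looked for what this ring added. It judged the start somewhat strained, with axial C1 pressing on the axial hydrogens of the same ring face, and reasoned that leaving the chair released that contact early and trimmed both the barrier and the end energy a little. Against this it weighed the quaternary C9, which resisted any flattening of its torsions, and it supposed the path flattened on the C3, C2, C8 side, leaving the barrier just under the parent value. It noted that C1 and N6 were cis across the ring and able to lean toward one face in a boat-like form, where the amine hydrogens might reach the lactam carbonyl or at least gain some long-range attraction in the gas phase. It pictured the lactam rotating away from any flagpole contact and staying pseudo-equatorial, with the aryl ring turning only a little. On those grounds it placed the end form under the parent's, lowered by the strain relief and the weak attraction.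

Now the calculation. Gas-phase electronic energy is meant, measured from the first minimum. The path out of the chair crosses a barrier of 9.4 kcal/mol. The path was followed from a single starting conformer. Counted from the start, the final form is 4.8 kcal/mol higher. The ring then sits behind a barrier of 4.6 kcal/mol for the way back. Read the ring's shape along the path in order. The ring's puckering amplitude is 0.56 Å in the chair, 0.54 Å in the transition state and 0.78 Å in the boat-like form. The potential aims to copy ωB97M-V with def2-TZVPD. Now set those figures beside the forecast, one verdict at a time. For the barrier the guess stood at 10.0 kcal/mol, 0.6 kcal/mol too high. On end minus start the forecaster said 4.0 kcal/mol, which is 0.8 kcal/mol too low. That answers your question for the part of the path in hand. This is the first leg of a ring inversion; the way on to the other chair was not computed.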